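`[H]/N=[C:8](\[O:9]N)[NH:6][C:1](N)=O`

The ring to keep in view is the one at the saddle point: C1, N6, C8 and O9, four atoms. The reaction as drawn: `[H]/N=[C:8](\[O:9]N)[NH:6][C:1](N)=O>>N[O:9][C:1](N)=O.N=[C:8]=[NH:6]`. The bonds that change in this step: a carbon-oxygen bond forms, a carbon-nitrogen bond breaks, a carbon-oxygen bond breaks and a carbon-nitrogen single bond becomes a double bond; the members of its class, steps that start from one molecule, drawn from two public data sets and recomputed here, share this pattern. The class takes in which changing bonds share an atom and leaves out all else in a structure; in size the members go up to 10 non-hydrogen atoms.

Now the drawing, atom by atom. The reactant is one open-chain molecule built from two carbons, four nitrogens and two oxygens, plus its hydrogens. C8 is the hub: it carries a doubly bonded imino nitrogen with its hydrogen, along with O9 and N6. O9 bears an amino group. N6 bears one hydrogen and links C8 to C1. C1 is a carbonyl carbon, with a doubly bonded oxygen and an amino group of its own.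

The changes: C1-O9 forms, N6-C1 breaks, C8-O9 breaks and N6-C8 rises to a double bond. One molecule gives two. In the first product, C1 bears O9 in place of N6, beside its carbonyl oxygen and amino group, and O9 now links C1 to the amino nitrogen. The second product is carbodiimide: C8 bears two double bonds to nitrogen, one of them to N6, which holds its one hydrogen.

In this class one molecule passes through the saddle point; level, geometries and harmonic frequencies: B3LYP-D3(BJ)/def2-SVP, gas phase; both barriers count from the minimum at the reactant end of the path. Zero-point energy is what a molecule's vibrations keep at absolute zero; a barrier takes in its change from starting point to saddle point. This step has an electronic barrier of 62.2 kcal/mol; with zero-point energy it stands at 58.2 kcal/mol: a correction of -4.0 kcal/mol. 134 of this class's steps give a median correction of -3.2 kcal/mol; their middle four fifths span -4.0 kcal/mol to -2.3 kcal/mol; the step told here lies at the lower end of that range. With only the electronic barrier of a further step in hand: take off 3.2 kcal/mol, keep 0.9 kcal/mol as margin; at least four of five counted steps lay inside. Here: 59.0 kcal/mol with the median correction, 58.2 kcal/mol by the calculation: 0.8 kcal/mol apart, inside the margin.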